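`CC[N+:3](=[CH2:7])[O-:8].CCOC[C:2]#[CH:4]>>CCOC[C:2]1=[CH:4][CH2:7][N:3](CC)[O:8]1`

`CC[N+:3](=[CH2:7])[O-:8].COC(=O)OC[C:2]#[CH:4]>>CC[N:3]1[CH2:7][CH:4]=[C:2](COC(=O)OC)[O:8]1`

The two reactions shown share their class: either one, taken from left to right as drawn, is a 1,3-dipolar cycloaddition of a nitrone to an alkyne.

The ethoxy member and the methoxycarbonyloxy member have the same nitrone on the left-hand side: N3 carries an ethyl group and a positive formal charge, is double-bonded to the methylene carbon C7 and single-bonded to O8, which carries a negative formal charge. Beside it stands a terminal alkyne with a triple bond between C2 and C4; C4 bears hydrogen, and C2 bears a methylene carbon. The right-hand side of each member is one neutral molecule with a ring of five atoms, in the sequence C2, C4, C7, N3, O8. Two bonds are new there, C7-C4 and O8-C2. C7-N3 drops to a single bond, C4-C2 drops to a double bond, and the formal charges on N3 and O8 are gone. The changed group stands on the methylene carbon attached to C2: an ethoxy group in the ethoxy member, a methoxycarbonyloxy group in the methoxycarbonyloxy member. On the left-hand side it belongs to the alkyne and on the right-hand side to a substituent of the ring. On both sides that one methylene carbon separates it from C2, so the group sits further off from the atoms whose bonds change, on none of them and next to none.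

Either member's reaction energy is a difference between the separate, relaxed molecules of the two sides: right-hand side less left-hand side; which member has the lower, that is the more negative, reaction energy is said only for differences above 1.0 kcal/mol; the reaction energies compared come from the single level B3LYP-D3(BJ)/def2-SVP, for the gas phase; the same structures, optimised at B3LYP-D3(BJ)/def2-SVP, are used for both kinds of energy, and the harmonic frequencies come from that level; free energy is meant at 298.15 K, with each molecule as an ideal gas at 1 atm; a product that is one molecule has less free motion than the two reactants had, and only the free energy counts that loss of entropy. For the reaction energy in electronic energy the calculation returns -51.5 kcal/mol for the ethoxy member and -53.1 kcal/mol for the methoxycarbonyloxy member, so that the methoxycarbonyloxy member lies 1.6 kcal/mol lower. The ethoxy member has a reaction energy of -34.5 kcal/mol in free energy, the methoxycarbonyloxy member one of -35.3 kcal/mol; neither is named as the lower, since 0.8 kcal/mol is too close to call. The difference, the methoxycarbonyloxy member's reaction energy less the ethoxy member's, is what a formal exchange would cost or give: the methoxycarbonyloxy member's reaction forwards together with the ethoxy member's backwards. The shifts from electronic energy to free energy are +17.0 kcal/mol (the ethoxy member) and +17.8 kcal/mol (the methoxycarbonyloxy member): the difference goes from -1.6 kcal/mol to -0.8 kcal/mol, a change of 0.8 kcal/mol. From 305 reactions of this class 299 pairs were formed and counted: 0.5 kcal/mol is the median size of a difference's change, 16.8 kcal/mol that of a reaction energy's shift; in eight pairs out of ten the change is 1.1 kcal/mol or less; of 191 pairs with a lower member in electronic energy, that member is still the lower in free energy in 175, the other one in none, and the call is too close in 16; that count includes this pair. If a further pair from the class is to be judged, take the difference as it stands in electronic energy and use that value in free energy: eight pairs out of ten stay within 1.1 kcal/mol; in 175 of the 191 ranked pairs the lower member stays the same; the 0.5 kcal/mol of a difference compares with 16.8 kcal/mol for a reaction energy on its own: at least double; whether the harmonic treatment is right in itself, these counts do not say. Held against that rule, this pair's difference changes by 0.8 kcal/mol, within the rule's 1.1 kcal/mol; in electronic energy the lower reaction energy belongs to the methoxycarbonyloxy member; in free energy the call is too close.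

How often such an estimate holds was counted on some computed cases of the class; for further cases it may hold less often.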